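A: The drawn step is `n1cn(c(=O)c2sc(-c3ccc(cc3)Cl)cc21)-c1ccc(c(OC)c1)OC[C:4](C)O.[CH2:6]=[CH:5]C#N>>COc1cc(ccc1OC[C@@:4]([CH2:6][CH:5]C#N)(C)O)-n1c(=O)c2c(nc1)cc(-c1ccc(Cl)cc1)s2`. The bond to make is C4-C6, and no bond breaks. C6-C5 turns into a single bond.

B: What sits on the reacting atoms?

A: C4 carries a methyl group, a hydroxyl group and a methylene group whose oxygen is attached to a benzene ring. C5 carries the cyano group, and C6 is the methylene end of the alkene. In the product, C5 is the radical carbon. As drawn, the step is an addition of a carbon radical to an alkene bearing an acceptor group.

B: How close are C4 and C6 at the transition state, and has C6-C5 stretched there?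

A: The calculation yields C4-C6 of length 2.37 Å in the transition structure, beside C6-C5 measuring 1.35 Å in the transition state.

B: And C6-C5 on either side of that structure?

A: That bond shows C6-C5 at 1.33 Å at the start of the path and a C6-C5 distance of 1.49 Å at the product end.

B: And the new bond in the product?

A: It has C4-C6 of length 1.55 Å at the product end of the path.

B: How high is the climb to that transition state?

A: For the energies, the scale is gas-phase electronic energy, from the complex of the two partners. Behind structures and energies stands OrbMol v2 (a neural network potential). The addition has a 7.3 kcal/mol barrier. The barrier counts from a single conformer and arrangement of the partners, and a lower one is not ruled out.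

B: And where does the step finish?

A: The computed step has a reaction energy that comes to -20.3 kcal/mol from one end of the path to the other. The potential was built to copy ωB97M-V in def2-TZVPD.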